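The groups on the reacting atoms can be read straight from the labelled scheme: `[BH3-:8][NH3+:5].C/[N:4]=[CH:9]/c1ccc(Cl)cc1>>[BH2:8][NH2:5].C[NH:4][CH2:9]c1ccc(Cl)cc1`. As drawn, from left to right, this step is a transfer of two hydrogens from an amine borane to an imine.

In the amine borane, boron B8 and nitrogen N5 are joined by a single bond, and the pair carries formal charges of opposite sign, negative on B8 and positive on N5. Three hydrogens sit on B8, one of them named H8, and three sit on N5, one of them named H5; beyond these hydrogens and each other, neither atom bears a substituent. In the imine, N4 and C9 are joined by a double bond. A methyl group stands on N4, and this nitrogen carries no hydrogen. C9 bears one hydrogen and a phenyl ring, and a chlorine atom stands on the ring carbon opposite the one attached to C9. As drawn, the methyl group and the ring lie trans across the double bond.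

Four bonds to hydrogen are concerned, and the labels say which. H5-N5 breaks and H5-N4 forms, so the hydrogen drawn on the nitrogen of the amine borane ends on the imine nitrogen. B8-H8 breaks and H8-C9 forms, so the hydrogen drawn on boron ends on the imine carbon. C9-N4 drops to a single bond. B8-N5 is drawn as a single line on both sides of the scheme.

What is new on the right is an amine in which N4 bears the former H5, the methyl group and C9, with C9 bearing the former H8 beside its original hydrogen and the ring, and a second product in which B8 and N5 each bear two hydrogens and are neutral as drawn.

In this class two molecules meet at the saddle point; level, geometries and harmonic frequencies: B3LYP-D3(BJ)/def2-SVP, gas phase; both barriers count from the separated molecules. The energy that vibrations keep at absolute zero, the zero-point energy, differs between starting point and saddle point: that difference is added. In electronic energy 7.1 kcal/mol, with zero-point energy 5.2 kcal/mol: this reaction's correction comes to -1.9 kcal/mol. 49 reactions counted for the class: a median correction of -1.3 kcal/mol, four in five between -1.9 kcal/mol and -0.8 kcal/mol. Taking 1.3 kcal/mol off the electronic barrier of each of these reactions gave the one with zero-point energy to within 0.6 kcal/mol in at least four cases in five: the margin to keep. What the median correction gives here, 5.8 kcal/mol, misses the computed 5.2 kcal/mol by 0.6 kcal/mol: inside the margin. This step's electronic barrier is better taken from ωB97M-V/def2-TZVP, which on the same geometries gives 14.1 kcal/mol.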